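What does it do to the addition of a thiol to the ring partner, and to its transition state, when the acetoxymethyl group takes the place of the 2-fluorophenyl group?

Both reactions share the same partner, `[O-][O+]=C1CCC1`, and the same drawn change, here for the acetoxymethyl member: `C1C[C:9](=[O+:7][O-:3])C1.CC(=O)OCC[SH:6]>>CC(=O)OCC[S:6][C:9]1([O:7][OH:3])CCC1`. In both, C9-S6 forms, O3-H6 forms and S6-H6 breaks, while C9-O7 drops to a single bond. The product `CC(=O)OCC[S:6][C:9]1([O:7][OH:3])CCC1` shows the outcome: C9 carries S6 and O7, O7 is bound to O3, and O3 now holds the former H6. The four-membered carbon ring stays closed throughout.

The one change lies in the thiol: `CC(=O)OCC[SH:6]` carries the acetoxymethyl group and `Fc1ccccc1C[SH:6]` carries the 2-fluorophenyl group. Each group stands on the methylene carbon bound to S6, and that carbon gains or loses no bond. Does a change at this position reach the barrier? And what does it do to the three bonds that are being made and broken?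

For the energies, unless something else is named, barriers are counted from the separated molecules and given in electronic energy, in the gas phase, at ωB97M-V/def2-TZVP//B3LYP-D3(BJ)/def2-SVP. In the calculation, going from the 2-fluorophenyl member to the acetoxymethyl member lowers the barrier in electronic energy above the separated molecules at ωB97M-V/def2-TZVP//B3LYP-D3(BJ)/def2-SVP in the gas phase by 1.3 kcal/mol, from -8.0 kcal/mol to -9.3 kcal/mol.

Now the two transition states, one bond at a time. For how far a bond has come, by bond order is meant the Wiberg bond order in the IAO basis, at B3LYP-D3(BJ)/def2-SVP. The changed group stands nearest to S6, and two of the reacting bonds meet at that atom. The bond to ask about now is C9-S6, the new bond to the ring carbon. How long is it in each member? In the optimised structures, C9-S6 at the transition state of the 2-fluorophenyl member, 2.69 Å, is longer than that bond at the transition state of the acetoxymethyl member, 2.62 Å. The other bond at S6 is S6-H6, the one that breaks. What length has it reached? Here S6-H6 at the transition state of the acetoxymethyl member, 1.44 Å, is shorter than that bond at the transition state of the 2-fluorophenyl member, 1.48 Å. Then comes O3-H6, the new bond at the terminal oxygen, two atoms away from C9 along the partner. What length does it have? For this bond, O3-H6 at the transition state of the 2-fluorophenyl member, 1.50 Å, is shorter than that bond at the transition state of the acetoxymethyl member, 1.63 Å.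

How far has each of the three bonds come in the two members? On this count, the two members are about the same in the share of its change in bond order that C9-S6 has made, the share of its change in bond order that O3-H6 has made and the share of its change in bond order that S6-H6 has made, all at the transition state. Inside each member, the two bonds at H6 can be set against each other: at the transition state of the acetoxymethyl member, O3-H6 and S6-H6 are about equally far along, and O3-H6 and S6-H6 are about equally far along at the transition state of the 2-fluorophenyl member. For the position on the path, the transition state is early in both members.

Where does the step end? As computed, the reaction energy in electronic energy between the separate, relaxed molecules of the two sides at ωB97M-V/def2-TZVP//B3LYP-D3(BJ)/def2-SVP in the gas phase for the acetoxymethyl member, -54.1 kcal/mol, is lower than that for the 2-fluorophenyl member, -51.3 kcal/mol. Taken a second way, the barrier in electronic energy above the separated molecules at B3LYP-D3(BJ)/def2-SVP in the gas phase for the acetoxymethyl member, -15.7 kcal/mol, is lower than that for the 2-fluorophenyl member, -13.8 kcal/mol.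

And the C9-S6 distance at the transition state: does it go along with the barrier in this pair?

In this pair the lower barrier in electronic energy above the separated molecules at ωB97M-V/def2-TZVP//B3LYP-D3(BJ)/def2-SVP in the gas phase goes with the shorter C9-S6 distance at the transition state.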